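In `CSc1cc(Oc2ccnc3[nH]c(=O)cnc23)c[c:1]c1N(C(=O)Nc1cc(nn1-c1ccccc1)C(C)(C)C)C[CH:8]=[CH2:4]>>CC(C)(c1cc(n(-c2ccccc2)n1)NC(=O)N1C[C@H:8]([CH2:4])[c:1]2cc(Oc3ccnc4[nH]c(cnc43)=O)cc(SC)c12)C`, C1 is a ring carbon that carries an unpaired electron and no hydrogen. One neighbour of C1 bears only a hydrogen. The other neighbour bears the nitrogen, and the ring carbon beyond that one holds the methylthio group. The nitrogen carries a carbonyl group and the allyl group. In the allyl group, C8 is the inner alkene carbon, joined to the methylene on nitrogen, and C4 is the terminal methylene.

The step is a closure of a five-membered ring by an aryl radical onto an allyl group.

Which bonds have to change? C8-C1 forms, and C4-C8 drops to a single bond. The product as drawn has its unpaired electron on C4, outside the new ring.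

How far apart are C8 and C1 at the saddle point, and how much has the alkene bond stretched there? The computation gives C8-C1 of length 2.28 Å in the transition structure and C4-C8 measuring 1.35 Å at the saddle. The drawn double bond appears with C4-C8 measuring 1.32 Å in the path's first minimum. The closed ring has C8-C1 at 1.51 Å at the product end of the path, beside C4-C8 of length 1.48 Å at the path's end.

How high is the barrier, and where does the step come out in energy? Here the scale is gas-phase electronic energy, from the reactant-side minimum. The origin of both energies and geometries is OrbMol v2 (a neural network potential). For this closure the calculation shows a barrier that comes to 3.0 kcal/mol. The balance of the step is a reaction energy that comes to -33.6 kcal/mol from one end of the path to the other. A single starting conformer stands behind the barrier. The potential imitates ωB97M-V/def2-TZVPD.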